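`CO[C@H:1]1[CH:9]=[C:7](C(=O)N(C)C)[C:8]1=O>>CO/[CH:1]=[CH:9]/[C:7](C(=O)N(C)C)=[C:8]=O`

`CO[C@H:1]1[CH:9]=[C:7](C2CC2)[C:8]1=O>>CO/[CH:1]=[CH:9]/[C:7](C1CC1)=[C:8]=O`

Read from left to right, both reactions drawn here are of one class: each is an electrocyclic ring opening of a cyclobutenone to a vinylketene.

The single change between the two structures is the group on C7: a dimethylcarbamoyl group in the dimethylcarbamoyl member and a cyclopropyl group in the cyclopropyl member. The rest of the two reactants is identical. Each is a cyclobutenone, a four-membered carbocycle that holds a ketone and a carbon-carbon double bond. Going round the ring, C8 is the ketone carbon, C1 carries a hydrogen and the methoxy group, C9 carries a hydrogen, and C7 is joined to C9 by the ring double bond. In both members C8-C1 breaks and the ring opens; no new bond closes between atoms that were apart. C1-C9 rises to a double bond, C7-C9 drops to a single bond, and C8-C7 rises to a double bond. The changed group is attached to C7, which stands next to C8, one end of the breaking bond, and which belongs to both C8-C7 and C7-C9. Each product is an open-chain vinylketene: C8 is the ketene carbon, bearing its oxygen and doubly bonded to C7, and C7 still carries the group and is joined through C9 to the methoxy-bearing C1.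

The numbers compared are electronic energies in the gas phase; the energies at both levels rest on the geometries optimised at B3LYP-D3(BJ)/def2-SVP; two barriers that lie 1.0 kcal/mol or less apart count as too close to call; a barrier means, for both members, the height above the reactant at its lowest located minimum.

At B3LYP-D3(BJ)/def2-SVP one finds a barrier of 20.2 kcal/mol for the dimethylcarbamoyl member and of 22.3 kcal/mol for the cyclopropyl member: the dimethylcarbamoyl member has the lower one, by 2.1 kcal/mol.

At ωB97M-V/def2-TZVP the barrier is 23.5 kcal/mol for the dimethylcarbamoyl member and 26.6 kcal/mol for the cyclopropyl member: the two lie 3.1 kcal/mol apart, and the dimethylcarbamoyl member has the lower barrier.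

Between B3LYP-D3(BJ)/def2-SVP and ωB97M-V/def2-TZVP the two barriers move by +3.3 kcal/mol (the dimethylcarbamoyl member) and +4.3 kcal/mol (the cyclopropyl member); the gap between the two, counted as the cyclopropyl member's barrier less the dimethylcarbamoyl member's, changes from +2.1 kcal/mol to +3.1 kcal/mol, by 1.0 kcal/mol.

With 350 pairs of 307 reactions of this class counted, by size, the median move is 3.1 kcal/mol for a barrier and 0.5 kcal/mol for a gap, and eight gaps of ten move by 0.9 kcal/mol or less; counted over the 237 pairs whose gap is called at B3LYP-D3(BJ)/def2-SVP: the same order at ωB97M-V/def2-TZVP in 192, the other order in none, too close to call in 45; this pair is one of those counted.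

As for a further pair of this class, the gap at B3LYP-D3(BJ)/def2-SVP stands for the gap at ωB97M-V/def2-TZVP, give or take 0.9 kcal/mol in eight cases of ten; a barrier by itself moves by 3.1 kcal/mol in the median, at least twice as far as a gap (0.5 kcal/mol); the 0.9 kcal/mol comes from the spread of the gaps' moves and holds nothing of the error of either level.

The gap of this pair moves by 1.0 kcal/mol, which lies beyond the 0.9 kcal/mol of eight in ten; the order of the two holds, with the dimethylcarbamoyl member the lower at B3LYP-D3(BJ)/def2-SVP as at ωB97M-V/def2-TZVP.

How often such an estimate holds was counted on some computed cases of the class; for further cases it may hold less often.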